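A: Start with the drawing, `[H]/N=[C:5](/N)[N:8](N)/[C:4](N)=[CH:6]\C`. C5 carries an imine nitrogen and an amino group and is bonded to N8. N8 itself bears an amino group and is joined to C4. C4 has another amino group and a double bond to C6, and C6 holds a methyl group.

B: And the product?

A: `[H]/N=[C:5](/N)[CH:6](C)/[C:4](N)=[N:8]/N`. C5 has moved. N8-C5 breaks and C5-C6 forms. C4-C6 drops to a single bond, while N8-C4 rises to a double bond. The reacting atoms C5, N8, C4 and C6 form a ring of four atoms at the transition state.

B: What would one make of that from the structures alone?

A: A forecaster reasoned that a shift through so small a ring should be costly unless polar character helps it. It pictured the nitrogens around C5 steadying a cation-like migrating carbon, and it pictured the remaining fragment carrying a spread-out negative charge over N8, C4 and C6. The forecaster concluded that the saddle point should look like a tight ion pair. Cleavage of N8-C5 was expected to come before the making of C5-C6.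

B: And the height, the position, the shape?

A: The forecaster expected a barrier that is high yet passable, since both charges would be spread over several atoms. It thought the product should be the more stable side, so that the transition state would sit in the middle of the path. It expected one smooth passage over one saddle.

B: Then let us walk along the path. Conventions, please.

A: For the energies, what follows is electronic energy at B3LYP-D3(BJ)/def2-SVP in the gas phase wherever nothing else is named, with each barrier counted from the minimum at the reactant end of the path. For the bonds, bond orders are Wiberg bond orders in the IAO basis.

B: Where do C5 and C6 stand at the reactant end of the bond-changing stretch?

A: In the calculation, at 1% of the stretch of the path in which the bonds change the electronic energy at B3LYP-D3(BJ)/def2-SVP in the gas phase is 16.0 kcal/mol above the minimum at the reactant end of the path, with C5-C6 at 2.87 Å (bond order 0.01), N8-C5 at 1.44 Å (0.95).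

B: Next the top. What separates C5 from its two partners there?

A: Here at 55% of that stretch the energy is 46.0 kcal/mol, with C5-C6 at 1.99 Å (bond order 0.51), N8-C5 at 1.54 Å (0.76).

B: So the climb?

A: It comes out as a 46.0 kcal/mol barrier in electronic energy above the minimum at the reactant end of the path at B3LYP-D3(BJ)/def2-SVP in the gas phase. A single-point refinement on the same geometry yields a 44.7 kcal/mol barrier in electronic energy above the minimum at the reactant end of the path at ωB97M-V/def2-TZVP//B3LYP-D3(BJ)/def2-SVP in the gas phase.

B: Against the estimate?

A: The blind forecast of 35.0 kcal/mol for the barrier in electronic energy above the minimum at the reactant end of the path at B3LYP-D3(BJ)/def2-SVP in the gas phase lies 11.0 kcal/mol under the calculated value.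

B: Where on the path is the saddle?

A: On position, the blind forecast that the transition state would be central holds: judged by how far the bond changes have come, the transition state is central.

B: Now the sequence of the two sigma bonds.

A: C5-C6 reaches half of its change at 53% of the stretch of the path in which the bonds change, and N8-C5 reaches half of its change at 70% of that stretch. As to which comes when, the blind forecast that N8-C5 would change before C5-C6 along the path does not hold: along the path N8-C5 lags behind C5-C6.

B: Any pause on the way?

A: Regarding the profile's form, the forecast that the path would run in one stage holds: the path has a single stage.

B: Finish at the product end. What is there between C5 and N8?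

A: Near the close, at 99% of the stretch of the path in which the bonds change the electronic energy at B3LYP-D3(BJ)/def2-SVP in the gas phase is 22.1 kcal/mol above the minimum at the reactant end of the path, with C5-C6 at 1.59 Å (bond order 0.92), N8-C5 at 2.13 Å (0.10).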